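What can be read off the drawings alone? The first partner, `[H]/[N:3]=[C:9](N)/[N:7]=[CH:2]\[NH2:1]`, is a chain: N3 is doubly bonded to C9, C9 carries an amino group and is singly bonded to N7, and N7 is doubly bonded to C2, which bears one hydrogen and the amino nitrogen N1. The second partner, `O=[CH:10]O`, has at C10 a carbonyl oxygen, a hydroxyl group and the hydrogen H10. In the product, `N[C:9](=[N:7][CH:2]([C:10](=O)O)[NH2:1])[NH2:3]`, C10 is attached to C2 and the former H10 sits on N3. So C2-C10 forms, N3-H10 forms and C10-H10 breaks. In the drawings C9-N3 drops to a single bond, C9-N7 rises to a double bond, and C2-N7 drops to a single bond. The atoms H10, C10, C2, N7, C9 and N3 make up a ring of six at the transition state, and N1 stays outside it.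

What would one expect from this alone? The forecaster reasoned that C2 and C10 are both electrophilic carbons, so that a bond between them could not come first. It reasoned that N3 should be strongly basic and that C10 would turn carbanion-like once H10 is pulled away. The forecaster therefore expected C10-H10 to change first, with N3-H10 following, and it expected the carbon-carbon bond only afterwards, giving a path in two stages. The forecaster judged the reaction to be near thermoneutral, so the transition state should lie midway between partners and product. It thought that breaking the bond from C10 to H10 toward a neutral nitrogen would be costly, and it guessed the barrier accordingly.

Before any number can be weighed, two conventions have to be known. On the energies: barriers are counted from the complex of the two partners; unless something else is named they are given in electronic energy, in the gas phase, at B3LYP-D3(BJ)/def2-SVP. On the bonds: by bond order is meant the Wiberg bond order in the IAO basis, by charge the IAO charge.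

Where does the top of the path lie, and where does H10 stand there? 44% into the stretch of the path in which the bonds change, the electronic energy at B3LYP-D3(BJ)/def2-SVP in the gas phase stands at 35.4 kcal/mol above the complex of the two partners; C2-C10 is 2.45 Å long (bond order 0.21), N3-H10 is 1.09 Å long (0.70), C10-H10 is 1.79 Å long (0.19). This energy is the path's own summit, which the calculation gives as a barrier in electronic energy above the complex of the two partners at B3LYP-D3(BJ)/def2-SVP in the gas phase that comes to 35.4 kcal/mol. Beside it stands a barrier in electronic energy above the complex of the two partners at ωB97M-V/def2-TZVP//B3LYP-D3(BJ)/def2-SVP in the gas phase that comes to 37.4 kcal/mol. As to the height, the blind forecast of 42.0 kcal/mol for the barrier in electronic energy above the complex of the two partners at B3LYP-D3(BJ)/def2-SVP in the gas phase lies 6.6 kcal/mol over the calculated value.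

How is the position of that summit to be judged? The blind forecast that the transition state would be central does not hold: judged by how far the bond changes have come, the transition state is late.

The next thing to know is the sequence of the two bonds to H10. Here the forecast that C10-H10 would change before N3-H10 along the path does not hold: along the path N3-H10 and C10-H10 change together. And the bond between the two carbons? In the computed path, along the path C2-C10 lags behind N3-H10. Does that amount to separate stages? On the shape of the path, the blind forecast that the path would run in two stages does not hold: the path has a single stage.

What remains to be looked at is the far end of the stretch, where the distance between C2 and C10 is the thing to watch. 99% into the stretch of the path in which the bonds change, the electronic energy at B3LYP-D3(BJ)/def2-SVP in the gas phase stands at 20.2 kcal/mol above the complex of the two partners; C2-C10 is 1.81 Å long (bond order 0.75), N3-H10 is 1.01 Å long (0.89), C10-H10 is 2.20 Å long (0.02).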